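`Fc1ccccc1[C:8]#[N+:5][S-:2].FC(F)(F)[C:4]#[CH:3]>>Fc1ccccc1-[c:8]1[n:5][s:2][cH:3][c:4]1C(F)(F)F`

`C[C:8]#[N+:5][S-:2].FC(F)(F)[C:4]#[CH:3]>>C[c:8]1[n:5][s:2][cH:3][c:4]1C(F)(F)F`

The pair shown is made of two reactions of a single class: each time, from left to right as drawn, a 1,3-dipolar cycloaddition of a nitrile sulfide to an alkyne.

One group is swapped between the two reactions: the substituent on C8 is a 2-fluorophenyl ring in the 2-fluorophenyl member and a methyl group in the methyl member. Left-hand side, each member: two separate molecules. One is the nitrile sulfide, a chain of C8, N5 and S2 with a triple bond between C8 and N5, a formal plus charge on N5 and a formal minus charge on S2. The other is the alkyne, the same in both members, with a triple bond between C4 and C3, a hydrogen on C3 and a trifluoromethyl group on C4. Right-hand side, each member: one neutral molecule holding a five-membered ring that runs C8, N5, S2, C3, C4 and back to C8. Two bonds are new on the right-hand side, C8-C4 and S2-C3; each joins the two molecules of the left-hand side, so a ring closes. Gone are the two triple bonds: C8-N5 and C4-C3 each stand as a plain ring bond of that ring. The formal charges on N5 and S2 are gone as well. On both sides of each member the changed group is bonded directly to C8, so it sits on an atom whose bonds change: C8 is one end of the new C8-C4 bond and of the former triple bond to N5. The fluorine of the 2-fluorophenyl group stands on the ring carbon adjacent to the one attached to C8.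

Gas phase and electronic energy are common to the four reaction energies; reactants and products keep the structures optimised at B3LYP-D3(BJ)/def2-SVP, at whichever level their energy is computed; lower means further towards the negative; at 1.0 kcal/mol or less apart, two reaction energies are too close to call; one definition serves both members: right-hand side less left-hand side, taken between the separate, relaxed molecules of the two sides.

For the reaction energy at B3LYP-D3(BJ)/def2-SVP the calculation returns -84.1 kcal/mol for the 2-fluorophenyl member and -87.7 kcal/mol for the methyl member: a difference of 3.6 kcal/mol, and the methyl member lies lower.

At B3LYP-D3(BJ)/def2-TZVP the 2-fluorophenyl member shows a reaction energy of -80.3 kcal/mol, the methyl member one of -84.6 kcal/mol, so that the methyl member lies 4.3 kcal/mol lower.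

The methyl member's reaction energy less the 2-fluorophenyl member's equals the energy of an exchange on paper, in which the methyl member's reaction runs forwards and the 2-fluorophenyl member's backwards.

Between B3LYP-D3(BJ)/def2-SVP and B3LYP-D3(BJ)/def2-TZVP the shifts in reaction energy are +3.8 kcal/mol for the 2-fluorophenyl member, +3.1 kcal/mol for the methyl member; the difference reads -3.6 kcal/mol at B3LYP-D3(BJ)/def2-SVP and -4.3 kcal/mol at B3LYP-D3(BJ)/def2-TZVP and so changes by 0.7 kcal/mol.

In this class, where 434 pairs of 325 reactions are counted, the median sizes are 2.8 kcal/mol for the shift of a reaction energy and 0.3 kcal/mol for the change of a difference; in eight pairs out of ten the change stays at 0.8 kcal/mol or less; 229 pairs can be ranked at B3LYP-D3(BJ)/def2-SVP, and at B3LYP-D3(BJ)/def2-TZVP the ranking is unchanged in 213, reversed in none and lost, as too close, in 16; the pairs counted for the class include this pair.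

If a further pair from the class is to be judged, the difference at B3LYP-D3(BJ)/def2-TZVP can be put equal to the one at B3LYP-D3(BJ)/def2-SVP, a rule that is off by 0.8 kcal/mol or less eight times out of ten; in 213 of the 229 ranked pairs the lower member stays the same; for a single reaction energy the median shift is 2.8 kcal/mol: at least twice a difference's 0.3 kcal/mol; what is measured is the change of level, not the error of either level.

The rule, applied to this pair, misses by 0.7 kcal/mol, within the 0.8 kcal/mol allowed; the ranking is the same both times: the methyl member lies lower at B3LYP-D3(BJ)/def2-SVP and at B3LYP-D3(BJ)/def2-TZVP.

How often such an estimate holds was counted on some computed cases of the class; for further cases it may hold less often.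

With the geometries unchanged, a better level, ωB97M-V/def2-TZVP, gives reaction energies of -91.6 kcal/mol for the 2-fluorophenyl member and -92.8 kcal/mol for the methyl member.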